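I begin with the drawn ring of `CC[C@@:6]1(c2ccncc2)[CH2:8][C:3](=O)[O:5]1`. It has four atoms, and one of them is oxygen. C6 carries an ethyl group and a 4-pyridyl group. C8 is the methylene next to it, and C3 carries the carbonyl oxygen. O5 closes the ring back to C6. In `CC[C@@:6]1(C2CCCC2)[CH2:8][C:3](=O)[O:5]1` a cyclopentyl group stands on C6 where the 4-pyridyl group stood. That is the one change. It sits directly on an atom that loses a bond.

I commit to the bond list. C6-O5 breaks. C8-C3 breaks. C8-C6 rises to a double bond. O5-C3 rises to a double bond. Each member ends as an alkene and `O=C=O`.

Someone with only the structures would weigh the two groups on C6. The forecaster reasoned that the 4-pyridyl ring would conjugate with the emerging p orbital at C6 and with the new double bond. The forecaster thought that the cyclopentyl group would offer no such conjugation. The forecaster expected the ring nitrogen to blunt the advantage of the 4-pyridyl ring. The forecaster concluded that the 4-pyridyl member would have the lower barrier, and that the ring nitrogen would keep the gap limited.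

Unless something else is named, an energy here is an electronic energy at ωB97M-V/def2-TZVP on geometries from B3LYP-D3(BJ)/def2-SVP in the gas phase, and a barrier is counted from the reactant at its lowest located minimum. On the direction of the effect: the blind forecast that the 4-pyridyl member would have the lower barrier does not hold: the barrier in electronic energy above the reactant at its lowest located minimum at ωB97M-V/def2-TZVP//B3LYP-D3(BJ)/def2-SVP in the gas phase for the cyclopentyl member, 36.6 kcal/mol, is lower than that for the 4-pyridyl member, 40.1 kcal/mol. The blind forecast of 3.0 kcal/mol for the gap by which the 4-pyridyl member would lie below the other, both barriers taken in electronic energy above the reactant at its lowest located minimum at ωB97M-V/def2-TZVP//B3LYP-D3(BJ)/def2-SVP in the gas phase, came out 6.5 kcal/mol too large.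

Now the change itself. In the calculation, the barrier in electronic energy above the reactant at its lowest located minimum at ωB97M-V/def2-TZVP//B3LYP-D3(BJ)/def2-SVP in the gas phase of the 4-pyridyl member lies 3.5 kcal/mol above that of the cyclopentyl member.

I open each transition state next. The charges are IAO charges and the bond orders are of Wiberg's kind, in the IAO basis, at B3LYP-D3(BJ)/def2-SVP. The group was swapped on C6. The next bond to ask about is C6-O5, set against C8-C3. At the transition state of the 4-pyridyl member, C6-O5 is further along than C8-C3. At the transition state of the cyclopentyl member, C6-O5 is further along than C8-C3.

Now I compare distances and charges across the two members. The two members are about the same in the C8-C3 distance, the C6-O5 distance, the charge on C8, the charge on O5 and the charge on C3, all at the transition state. One atom stays out of that list: C6. I take its charge now. The charge on C6 at the transition state of the cyclopentyl member, 0.27 e, is more positive than that at the transition state of the 4-pyridyl member, 0.24 e.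

I turn to the position on the path. The transition state is central in both members.

Where does each step end? The reaction energy in electronic energy between the separate, relaxed molecules of the two sides at ωB97M-V/def2-TZVP//B3LYP-D3(BJ)/def2-SVP in the gas phase for the 4-pyridyl member, -6.5 kcal/mol, is lower than that for the cyclopentyl member, -3.7 kcal/mol.

The calculation has one more pair of barriers for me. The barrier in electronic energy above the reactant at its lowest located minimum at B3LYP-D3(BJ)/def2-SVP in the gas phase for the cyclopentyl member, 31.9 kcal/mol, is lower than that for the 4-pyridyl member, 34.5 kcal/mol.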